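`CC(=O)OC[C@@H:4](C)[c:9]1[n:1][o:5][c:3](=O)[o:8]1>>CC(=O)OC[C@@H:4](C)[N:1]=[C:9]=[O:8].O=[C:3]=[O:5]`

`CC[C@@H:4](C)[c:9]1[n:1][o:5][c:3](=O)[o:8]1>>CC[C@@H:4](C)[N:1]=[C:9]=[O:8].O=[C:3]=[O:5]`

The two reactions drawn here belong to one class: read from left to right, each is a loss of carbon dioxide from a dioxazolone to an isocyanate (the Lossen type).

The acetoxymethyl member and the ethyl member both start from the same five-membered dioxazolone ring. In this ring, C9 is doubly bonded to N1, N1 is joined to O5, O5 to the carbonyl carbon C3, C3 to O8, and O8 back to C9. Outside the ring, C9 is bonded to C4, which also holds one hydrogen and a methyl group. The same bonds change in both reactions: C4-N1 forms, while C4-C9, N1-O5 and C3-O8 break. C9-O8 rises to a double bond, and O5-C3 rises to a double bond. Each reaction gives two products. One is carbon dioxide, made up of C3, O5 and the carbonyl oxygen on C3. The other is an isocyanate, in which C4 is bonded to N1 and the atoms N1, C9 and O8 are linked by two double bonds. One group differs: the acetoxymethyl member has an acetoxymethyl group on C4, and the ethyl member has an ethyl group there. This group sits directly on C4, the atom that loses its bond to C9 and gains its bond to N1.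

One set of geometries, from B3LYP-D3(BJ)/def2-SVP, serves both kinds of energy, and the harmonic frequencies come from there too; the numbers compared are barriers at B3LYP-D3(BJ)/def2-SVP in the gas phase; both members' barriers are counted from the reactant at its lowest located minimum; which barrier is the lower is said only for gaps over 1.0 kcal/mol; the free energies are for 298.15 K, each molecule taken as an ideal gas at 1 atm. In electronic energy the calculation gives 37.9 kcal/mol for the acetoxymethyl member and 36.8 kcal/mol for the ethyl member: the two lie 1.1 kcal/mol apart, and the ethyl member has the lower barrier. In free energy one finds a barrier of 33.8 kcal/mol for the acetoxymethyl member and of 32.9 kcal/mol for the ethyl member, a gap of 0.9 kcal/mol: too close to call. The change from electronic energy to free energy moves the acetoxymethyl member's barrier by -4.1 kcal/mol and the ethyl member's by -3.9 kcal/mol; with its sign, as the ethyl member's barrier less the acetoxymethyl member's, the gap reads -1.1 kcal/mol and then -0.9 kcal/mol: a move of 0.2 kcal/mol. Over 269 counted pairs, made of 190 reactions of this class, the median size of a barrier's move is 4.3 kcal/mol, that of a gap's move 0.2 kcal/mol; 0.5 kcal/mol or less is the move of eight gaps in ten; where the gap is called in electronic energy, in 63 pairs, the order holds in free energy in 36, turns in none and is too close to call in 27; this pair is one of those counted. Should a further pair of this class come up, the gap in free energy is estimated as the gap in electronic energy, plus or minus 0.5 kcal/mol in eight cases of ten; against a gap's 0.2 kcal/mol, a barrier's own median move is 4.3 kcal/mol: twice as much or more; the 0.5 kcal/mol comes from the spread of the gaps' moves and says nothing of the error of the harmonic treatment. This pair's gap moves by 0.2 kcal/mol, within the allowance of 0.5 kcal/mol; the order of the two is called in electronic energy and too close to call in free energy.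

How often such an estimate holds was counted on some computed cases of the class; for further cases it may hold less often.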